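`C=C[N:2]=[N+:8]=[N-:9].CC(=O)O[CH:6]=[C:7](C)C`

Notes to self on the vinyl azide plus enol acetate cycloaddition. Two new bonds have to be made: N2-C6 forms and N9-C7 forms. Nothing is drawn as broken outright; the rest is a reshuffling of multiple bonds inside each partner.

The azide is `C=C[N:2]=[N+:8]=[N-:9]`. N2 carries the vinyl group, N8 is the middle nitrogen with the formal positive charge, and N9 is the terminal nitrogen with the formal negative charge. The alkene is `CC(=O)O[CH:6]=[C:7](C)C`. C6 carries the acetoxy group and one hydrogen, C7 carries two methyl groups. The product is `C=C[N:2]1[N:8]=[N:9][C:7](C)(C)[C@@H:6]1OC(C)=O`, a five-membered ring running through N2, N8, N9, C7 and C6. As drawn, C6-C7 drops to a single bond, and so does N2-N8. The vinyl group stays on N2 and the acetoxy group stays on C6, which is now a stereocentre. The reacting atoms at the saddle point also make a ring of five atoms.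

Questions to carry along the path. Where do the atoms of the two new bonds stand at the start of the bond-changing stretch, and where at its end? Where on that stretch does the transition state lie? At what point does each new bond reach the midpoint of its change? Does the path run through in one go or in parts? How high is the barrier?

Two conventions to fix now. For the energies: unless something else is named, an energy here is an electronic energy at B3LYP-D3(BJ)/def2-SVP in the gas phase, and a barrier is counted from the complex of the two partners. For the bonding: by bond order is meant the Wiberg bond order in the IAO basis.

Start at the reactant end and look at the two nitrogen-carbon gaps. In the calculation, 3% into the stretch of the path in which the bonds change, the electronic energy at B3LYP-D3(BJ)/def2-SVP in the gas phase stands at 12.0 kcal/mol above the complex of the two partners; N2-C6 is 2.50 Å long (bond order 0.06), N9-C7 is 2.54 Å long (0.06).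

Next thing to locate is the saddle point itself. The computed path says that the transition state lies at 39% of the stretch of the path in which the bonds change. On its character, judged by how far the bond changes have come, the transition state is early.

Now the height. Getting to the top costs a 20.4 kcal/mol barrier in electronic energy above the complex of the two partners at B3LYP-D3(BJ)/def2-SVP in the gas phase. A single-point energy on the same geometry yields a 25.4 kcal/mol barrier in electronic energy above the complex of the two partners at ωB97M-V/def2-TZVP//B3LYP-D3(BJ)/def2-SVP in the gas phase.

Past the top, the thing to watch is how each new bond proceeds. For the bond at the acetoxy-bearing carbon, N2-C6 reaches half of its change at 58% of the stretch of the path in which the bonds change. For the bond at the dimethyl carbon, N9-C7 reaches half of its change at 48% of that stretch. As to the overall form of the profile, the path has a single stage.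

Finally go to the product end and check the same two contacts in the closed ring, plus where the energy has ended up relative to the zero. There, 98% into the stretch of the path in which the bonds change, the electronic energy at B3LYP-D3(BJ)/def2-SVP in the gas phase stands at 12.8 kcal/mol below the complex of the two partners; N2-C6 is 1.59 Å long (bond order 0.90), N9-C7 is 1.52 Å long (0.94).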